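I begin with the bonds to be made and broken, and I read them off this drawing: `C[C-:8]([CH:6]=[CH2:3])[N+:2]#[C:5]c1ccc(C#N)cc1>>C[C:8]1=[CH:6][CH2:3][C:5](c2ccc(C#N)cc2)=[N:2]1`. C5-C3 forms. Nothing breaks as drawn. C6-C3 drops to a single bond. C8-C6 rises to a double bond. N2-C5 drops from a triple to a double bond. C8 carries the formal negative charge and the methyl group. N2 carries the formal positive charge. C5 carries the aryl ring with its cyano group. The product is neutral and holds a five-membered ring.

As drawn, from left to right, this step is a 1,5-electrocyclisation of a C-vinyl nitrile ylide.

That settles the structures. Now I turn to the climb. How high is it? Which number do I call the barrier? Does that number move when I change the kind of energy? Does it move when I change the zero? I fix the convention before I quote anything. Energies are given in electronic energy at ωB97M-V/def2-TZVP//B3LYP-D3(BJ)/def2-SVP in the gas phase and a barrier is counted from the reactant at its lowest located minimum, unless something else is named.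

For this step I write down a barrier of 9.1 kcal/mol in electronic energy above the reactant at its lowest located minimum at ωB97M-V/def2-TZVP//B3LYP-D3(BJ)/def2-SVP in the gas phase. That is my anchor. Now I go through the kinds of energy, one at a time.

I start with a barrier of 8.5 kcal/mol in electronic energy with zero-point energy above the reactant at its lowest located minimum at ωB97M-V/def2-TZVP//B3LYP-D3(BJ)/def2-SVP in the gas phase. I note the shift as well. At B3LYP-D3(BJ)/def2-SVP in the gas phase, electronic energy with zero-point energy in place of electronic energy moves the barrier, counted from the reactant at its lowest located minimum, by 0.6 kcal/mol: the two values count as about the same.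

Enthalpy is my next stop. Here I get a barrier of 7.9 kcal/mol in enthalpy above the reactant at its lowest located minimum at ωB97M-V/def2-TZVP//B3LYP-D3(BJ)/def2-SVP in the gas phase. Again I note the shift. At B3LYP-D3(BJ)/def2-SVP in the gas phase, enthalpy in place of electronic energy lowers the barrier, counted from the reactant at its lowest located minimum, by 1.2 kcal/mol.

Free energy is the next kind. I take the harmonic treatment and write a barrier of 9.8 kcal/mol in free energy (harmonic, 1 atm) above the reactant at its lowest located minimum at ωB97M-V/def2-TZVP//B3LYP-D3(BJ)/def2-SVP in the gas phase. At B3LYP-D3(BJ)/def2-SVP in the gas phase, free energy (harmonic, 1 atm) in place of electronic energy moves the barrier, counted from the reactant at its lowest located minimum, by 0.7 kcal/mol: the two values count as about the same.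

Now the low modes. In the treatment after Grimme, each vibration's entropy lies between that of a harmonic oscillator and that of a free rotor, the softer the vibration, the closer to the rotor, while zero-point energy and enthalpy stay harmonic. With that treatment I write a barrier of 9.3 kcal/mol in free energy (low modes after Grimme, 1 atm) above the reactant at its lowest located minimum at ωB97M-V/def2-TZVP//B3LYP-D3(BJ)/def2-SVP in the gas phase.

The standard state is my last switch. For the harmonic case I get a barrier of 9.8 kcal/mol in free energy (harmonic, 1 M) above the reactant at its lowest located minimum at ωB97M-V/def2-TZVP//B3LYP-D3(BJ)/def2-SVP in the gas phase. For the other case I get a barrier of 9.3 kcal/mol in free energy (low modes after Grimme, 1 M) above the reactant at its lowest located minimum at ωB97M-V/def2-TZVP//B3LYP-D3(BJ)/def2-SVP in the gas phase.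

Next, the zero. From where do I count? There is one reactant molecule here, with no pair of partners to separate. I have used its lowest minimum so far. The minimum at the reactant end of the path is a starting point of its own. Counting from there, I get a barrier of 8.1 kcal/mol in electronic energy above the minimum at the reactant end of the path at ωB97M-V/def2-TZVP//B3LYP-D3(BJ)/def2-SVP in the gas phase.

Where does the step lead? I note a reaction energy that comes to -54.2 kcal/mol in electronic energy between the minima at the two ends of the path at ωB97M-V/def2-TZVP//B3LYP-D3(BJ)/def2-SVP in the gas phase. I also note a reaction energy that comes to -46.0 kcal/mol in electronic energy between the minima at the two ends of the path at B3LYP-D3(BJ)/def2-SVP in the gas phase.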